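Two bonds have to be made in `COC(=O)[CH:1]=[N+:6]=[N-:5].C/[CH:4]=[N:2]/C>>COC(=O)[C@@H:1]1[N:6]=[N:5][N:2](C)[C@H:4]1C`: C1-C4 and N5-N2. The step drawn here, read from left to right, is a 1,3-dipolar cycloaddition of a diazo compound to an imine.

The diazo compound is methyl diazoacetate. Its carbon, C1, carries one hydrogen and the methyl ester group and is doubly bonded to N6, which bears the positive formal charge. N6 is in turn doubly bonded to the end nitrogen, N5, which bears the negative formal charge. In the imine, C4 is doubly bonded to N2. C4 carries one hydrogen and a methyl group, and N2 carries a methyl group of its own.

Reading the labels across the arrow, the carbon end of the diazo unit, C1, is joined to the imine carbon, C4, and the nitrogen end, N5, is joined to the imine nitrogen, N2. The three atoms C1, N6 and N5 thus span the two atoms of the imine double bond. No bond breaks outright. C1-N6 drops to a single bond, and C4-N2 drops to a single bond. N6-N5 is drawn as a double bond on both sides of the arrow, while the two formal charges of the diazo unit are gone on the right.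

The product is a neutral five-membered ring of three nitrogens in a row and two carbons. C1 and C4 are neighbouring stereocentres in that ring, drawn with set configurations, the ester group on C1 and the methyl group on C4. N2 now has three single bonds, one of them to its methyl group.

Gas phase, electronic energies, barriers from the separated molecules; the geometries come from B3LYP-D3(BJ)/def2-SVP.

28.3 kcal/mol at B3LYP/def2-SVP, 20.4 kcal/mol at B3LYP-D3(BJ)/def2-SVP: this step's barrier moves by -7.9 kcal/mol between the two.

The class's own record, 54 steps computed alike: a median move of -8.5 kcal/mol, eight of ten from -10.2 kcal/mol to -6.6 kcal/mol: this step lies inside that span.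

In eight of ten or more of these steps the class's median, added to the barrier at B3LYP/def2-SVP, gave the barrier at B3LYP-D3(BJ)/def2-SVP to within 1.9 kcal/mol: on a next step of the class computed alike allow for that much.

For this step the sum is 19.8 kcal/mol and the barrier at B3LYP-D3(BJ)/def2-SVP 20.4 kcal/mol: 0.6 kcal/mol apart, within the allowance; without the median added the miss is 7.9 kcal/mol; this step is one of the 54 steps counted.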